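`C[Si](C)(C)[C:5](=[CH2:1])[CH2:6][S@:8](C)=[O:7]`

The bonds to account for are C1-O7, which has to form, and C6-S8, which has to break, and both can be read off `C[Si](C)(C)[C:5](=[CH2:1])[CH2:6][S@:8](C)=[O:7]>>C[Si](C)(C)[C:5]([CH2:1][O:7][S:8]C)=[CH2:6]`. The step drawn here, read from left to right, is a [2,3]-sigmatropic rearrangement of an allylic sulfoxide or selenoxide (the Mislow-Evans type). The left side is an allylic sulfoxide, open-chain and uncharged as drawn. Its sulfur, S8, carries a methyl group, the oxygen O7 and the methylene carbon C6, and it is drawn as a stereocentre. C6 is joined to C5, a carbon with no hydrogen on it. C5 bears a trimethylsilyl group and is double-bonded to C1, the terminal methylene carbon. The right side is an isomer of the left, a sulfenate ester, also open-chain. In it O7 links C1 to S8, and S8 has just two neighbours, O7 and its methyl group, with no stereo mark. S8-O7 drops to a single bond. C1-C5 drops to a single bond, and C5-C6 rises to a double bond, which makes C6 the terminal methylene carbon of the product. The trimethylsilyl group stands on the middle carbon of the three-carbon allyl unit, C5, and neither new nor broken bonds to oxygen or sulfur touch that atom. A reaction energy is the difference between the reactant and the product, each at its lowest located minimum; the comparison is of electronic energies in the gas phase; the two levels differ in how the energy is computed, not in the structures: the geometries are those of B3LYP-D3(BJ)/def2-SVP. At B3LYP-D3(BJ)/def2-SVP this step's reaction energy is -7.3 kcal/mol; at ωB97M-V/def2-TZVP it is 2.1 kcal/mol; that is a shift of +9.4 kcal/mol; the reaction energy's sign turns between the two levels. Within the class, over 139 counted steps, the shift has its median at +8.8 kcal/mol; +2.1 kcal/mol to +10.7 kcal/mol holds eight of ten; this step, one of those counted, lies inside that span. For a further step in this class, add 8.8 kcal/mol to its reaction energy at B3LYP-D3(BJ)/def2-SVP to estimate the one at ωB97M-V/def2-TZVP, usually to within 6.7 kcal/mol, that span's farthest reach from its median; what the margin covers is the shift's spread among the counted steps, not the error of either level. Worked on this step, -7.3 kcal/mol plus 8.8 kcal/mol makes 1.5 kcal/mol, where ωB97M-V/def2-TZVP gives 2.1 kcal/mol, a gap of 0.6 kcal/mol, inside the margin.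

How often such an estimate holds was counted on some computed cases of the class; for further cases it may hold less often.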